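Let me read the structures as drawn. The diene is `Cl[C:4]([CH:8]=[CH2:3])=[CH2:2]`. Chlorine sits on C4, an inner carbon. C2 is the methylene end bonded to C4. C3 is the other methylene end, bonded to C8, and C8 carries a hydrogen. The partner is `FC(F)[CH:9]=[O:7]`. C9 bears one hydrogen and the difluoromethyl group, and it is double-bonded to O7.

I see a fork straight away. The diene has two ends, the carbonyl has two atoms, and there are two ways to pair them. One pairing joins C2 to C9 and C3 to O7. I write it out: `Cl[C:4]([CH:8]=[CH2:3])=[CH2:2].FC(F)[CH:9]=[O:7]>>FC(F)[C@@H:9]1[CH2:2][C:4](Cl)=[CH:8][CH2:3][O:7]1`. This pairing goes by the name meta. The other pairing joins C3 to C9 and C2 to O7: `Cl[C:4]([CH:8]=[CH2:3])=[CH2:2].FC(F)[CH:9]=[O:7]>>FC(F)[C@H:9]1[CH2:3][CH:8]=[C:4](Cl)[CH2:2][O:7]1`. That one goes by the name para. Either way two bonds form, and the product ring has six atoms, five carbons and one oxygen. Either way C4-C8 rises to a double bond. C2-C4 and C8-C3 each drop to a single bond, and C9-O7 drops to a single bond. Each pairing also comes in two shapes, endo and exo, with the same bonds forming in both. I now have four paths: endo meta, endo para, exo para, exo meta.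

What would one expect from these structures alone? The forecaster reasoned that the two fluorines would pull density from C9 and make it strongly electrophilic. It reasoned that the carbon-carbon bond to C9 would run ahead of the bond to O7. It expected positive charge to build on the diene. The forecaster thought that chlorine would help carry that charge on C4. Pairing C2 with C9 should place the charge on C4. Pairing C3 with C9 should leave it on C8, remote from the chlorine. The forecaster expected that both meta transition states would lie below both para ones. The forecaster judged that the difluoromethyl group would gain little from an endo arrangement. It expected that exo would be a little lower in each pair, and that this gap would be smaller than the gap between meta and para. The expected rising order would run exo meta, endo meta, exo para, endo para.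

Now the energies. Unless something else is named, an energy here is an electronic energy at ωB97M-V/def2-TZVP on geometries from B3LYP-D3(BJ)/def2-SVP in the gas phase and a barrier is counted from the separated molecules. The blind forecast that the barriers would rise in the order the exo meta path, the endo meta path, the exo para path and the endo para path holds as far as the calculation tells them apart: in rising order of the barrier in electronic energy above the separated molecules at ωB97M-V/def2-TZVP//B3LYP-D3(BJ)/def2-SVP in the gas phase: the exo meta path, 18.8 kcal/mol, and the endo meta path, 18.9 kcal/mol, about the same; the endo para path, 21.2 kcal/mol, and the exo para path, 21.6 kcal/mol, about the same.

I want the transition states themselves, path by path. At each one the reacting atoms form a ring of six atoms. Charges are IAO charges and bond orders are Wiberg bond orders in the IAO basis, at B3LYP-D3(BJ)/def2-SVP. I start with the endo meta path. C2-C9 has covered 47% of the way to its product bond order at the transition state of the endo meta path, and C3-O7 has covered 31% of the way to its product bond order. I turn to the other pairing. C3-C9 has covered 46% of the way to its product bond order at the transition state of the endo para path, and C2-O7 has covered 34% of the way to its product bond order. Its exo partner comes next. C3-C9 has covered 44% of the way to its product bond order at the transition state of the exo para path, and C2-O7 has covered 35% of the way to its product bond order. One path remains. C2-C9 has covered 46% of the way to its product bond order at the transition state of the exo meta path, and C3-O7 has covered 31% of the way to its product bond order.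

Now I set the two meta paths side by side. The barrier in electronic energy above the separated molecules at ωB97M-V/def2-TZVP//B3LYP-D3(BJ)/def2-SVP in the gas phase of the exo meta path and that of the endo meta path lie 0.1 kcal/mol apart, which counts as about the same. The exo meta path and the endo meta path lie too close to name a winner. Each para path gets the same comparison. The barrier in electronic energy above the separated molecules at ωB97M-V/def2-TZVP//B3LYP-D3(BJ)/def2-SVP in the gas phase of the exo meta path lies 2.4 kcal/mol below that of the endo para path. The barrier in electronic energy above the separated molecules at ωB97M-V/def2-TZVP//B3LYP-D3(BJ)/def2-SVP in the gas phase of the exo meta path lies 2.8 kcal/mol below that of the exo para path. The four paths span a range of 2.8 kcal/mol between the lowest and the highest value of the barrier in electronic energy above the separated molecules at ωB97M-V/def2-TZVP//B3LYP-D3(BJ)/def2-SVP in the gas phase in the series.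

How do the transition states differ? I begin with their place along the path. The transition state of the endo meta path is early. The transition state of the endo para path is central. The transition state of the exo para path is early, and the transition state of the exo meta path is early. Next I compare the two new bonds on the meta paths. At the transition state of the endo meta path, C2-C9 is further along than C3-O7. At the transition state of the exo meta path, C3-O7 is less advanced than C2-C9.

Then I compare the charges on the two diene ends, path by path. I read C2 with a charge of -0.30 e at the transition state of the endo meta path, beside C3 with a charge of -0.13 e. The next pair is C3 with a charge of -0.27 e at the transition state of the endo para path, beside C2 with a charge of -0.15 e. After that I read C3 with a charge of -0.29 e at the transition state of the exo para path, beside C2 with a charge of -0.14 e. The remaining pair is C2 with a charge of -0.31 e at the transition state of the exo meta path, beside C3 with a charge of -0.13 e. The carbonyl atoms deserve one look for each pairing. I find C9 with a charge of 0.14 e at the transition state of the endo meta path, beside O7 with a charge of -0.44 e. For the other pairing I find C9 with a charge of 0.13 e at the transition state of the endo para path, beside O7 with a charge of -0.43 e.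

Finally I turn to the products. In rising order of the reaction energy in electronic energy between the separate, relaxed molecules of the two sides at ωB97M-V/def2-TZVP//B3LYP-D3(BJ)/def2-SVP in the gas phase: the endo meta path, -34.6 kcal/mol, and the exo meta path, -34.6 kcal/mol, and the endo para path, -34.3 kcal/mol, and the exo para path, -34.3 kcal/mol, about the same.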